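`C/[N:3]=[N+:9](\C)[N-:5]C(=O)C(F)(F)F.O=[N+]([O-])[CH:2]=[CH2:7]`

The bonds to make are N3-C2 and N5-C7, in the reaction as drawn: `C/[N:3]=[N+:9](\C)[N-:5]C(=O)C(F)(F)F.O=[N+]([O-])[CH:2]=[CH2:7]>>C[N:3]1[N:9](C)[N:5](C(=O)C(F)(F)F)[CH2:7][C@@H:2]1[N+](=O)[O-]`. N3-N9 drops to a single bond, and C2-C7 drops to a single bond. As drawn, from left to right, this step is a 1,3-dipolar cycloaddition of an azimine to an alkene.

I start with the molecule on the left, a chain of three nitrogens. N3 carries a methyl group and is double-bonded to N9, which carries the second methyl group and the formal plus charge. N5, at the other end of the chain, carries the formal minus charge and the trifluoroacetyl group. The molecule on the right is a simple alkene with two carbons: C2 carries the nitro group and one hydrogen, and C7 is the methylene end.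

The drawing joins the two ends of the nitrogen chain to the two alkene carbons: N3 goes onto the carbon with the nitro group, and N5 goes onto the methylene carbon. The product is a five-membered ring of three nitrogens and two carbons. Both methyl groups stay on their nitrogens, the trifluoroacetyl group stays on N5, and the nitro group stays on C2, which is now a stereocentre. The formal charges on the nitrogen chain are gone in the drawn product, and only the nitro group keeps its own.

That is all the drawing can tell me. It puts no number on the climb to the transition state and does not say where along the path that point lies, and those are the things I want from the calculation.

Two conventions come with the numbers. Unless something else is named, an energy here is an electronic energy at B3LYP-D3(BJ)/def2-SVP in the gas phase, and a barrier is counted from the complex of the two partners. The transition state computed for this step is the exo one. Bond orders are Wiberg bond orders in the IAO basis.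

In the calculation, the atoms to watch are N3 with C2 and N5 with C7: at 26% of the stretch of the path in which the bonds change the electronic energy at B3LYP-D3(BJ)/def2-SVP in the gas phase is 7.8 kcal/mol above the complex of the two partners, with N3-C2 at 2.57 Å (bond order 0.09), N5-C7 at 2.35 Å (0.15).

Where does the transition state lie? The transition state lies at 55% of the stretch of the path in which the bonds change. Judged by how far the bond changes have come, the transition state is early.

How high does it stand? The calculation gives a 12.7 kcal/mol barrier in electronic energy above the complex of the two partners at B3LYP-D3(BJ)/def2-SVP in the gas phase. Beside it stands a 17.9 kcal/mol barrier in electronic energy above the complex of the two partners at ωB97M-V/def2-TZVP//B3LYP-D3(BJ)/def2-SVP in the gas phase. The path has a single stage.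

Back at N3 with C2 and N5 with C7, at 76% of the stretch of the path in which the bonds change the electronic energy at B3LYP-D3(BJ)/def2-SVP in the gas phase is 4.6 kcal/mol above the complex of the two partners, with N3-C2 at 1.99 Å (bond order 0.60), N5-C7 at 1.64 Å (0.81).

At 76% of that stretch the path is not yet at its end: the energy there lies 29.0 kcal/mol above the minimum at the product end of the path. The step has a reaction energy of -24.4 kcal/mol in electronic energy between the minima at the two ends of the path at B3LYP-D3(BJ)/def2-SVP in the gas phase.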